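The question is which bonds change between the two sides of this step, and what stands at the atoms that react. On the left, `O=c1o[cH:5][cH:4][cH:8][c:7]1C(F)(F)F` carries the trifluoromethyl group on C7, and C7 is also joined to the carbonyl carbon of the ring; C5, at the other end of the carbon run C5, C4, C8, C7, is joined to the ring oxygen and bears hydrogen. The second reactant, `c1coc([C:9]#[CH:6])c1`, is a terminal alkyne: C6 bears hydrogen, and C9 bears the furan ring through that ring's carbon next to its oxygen. On the right stands one molecule, `O=C1O[C@@H:5]2[CH:4]=[CH:8][C@@:7]1(C(F)(F)F)[CH:6]=[C:9]2c1ccco1`. As drawn, from left to right, this step is a Diels-Alder reaction of a 2-pyrone with an alkyne.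

Two bonds form: C7-C6 and C5-C9. As drawn, the new bonds join the hydrogen-bearing alkyne carbon to the carbon with the trifluoromethyl group, and the furan-bearing alkyne carbon to the carbon attached to the ring oxygen. No bond is drawn as gone. C6-C9, a triple bond on the left, is a double bond on the right. In the former pyrone ring, C4-C5 drops to a single bond, C7-C8 drops to a single bond, and C4-C8 rises to a double bond. C5 and C7 are now the bridgeheads of a bicyclic lactone, linked by three two-atom bridges: the ring oxygen with the carbonyl carbon, C4 with C8, and C9 with C6. C7 now has four carbon neighbours: the trifluoromethyl carbon, the carbonyl carbon, C8 and C6. C5 now has the ring oxygen, hydrogen, C4 and C9 as its neighbours. Both bridgeheads are drawn with a defined configuration.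

Only the level of the energy changes: the geometries are those of B3LYP-D3(BJ)/def2-SVP; each reaction energy is taken between the separate, relaxed molecules of the two sides; electronic energies in the gas phase are used throughout. For this step the calculation gives a reaction energy of -37.6 kcal/mol at M06-2X/def2-TZVP and of -42.1 kcal/mol at ωB97M-V/def2-TZVP: the reaction energy shifts by -4.5 kcal/mol. For this class (389 counted steps), the shift has a median of -4.9 kcal/mol, eight of ten from -5.9 kcal/mol to -4.3 kcal/mol; this step, one of those counted, lies inside that span. For a further step in this class, the estimate of the reaction energy at ωB97M-V/def2-TZVP is the value at M06-2X/def2-TZVP less 4.9 kcal/mol, allowing 1.0 kcal/mol, that span's farthest reach from its median; the margin tells how well the one level can stand in for the other in this class, not how accurate either is. Worked on this step, -37.6 kcal/mol less 4.9 kcal/mol makes -42.5 kcal/mol, against -42.1 kcal/mol at ωB97M-V/def2-TZVP; the difference, 0.4 kcal/mol, is inside the margin.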